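Notes to self on one step, as drawn: `C[C:8]1=[CH:10][CH:4]=[C:1](c2ccccc2)[CH2:3][S:5](=O)(=O)[CH2:2]1>>C[C:8](/[CH:10]=[CH:4]\[C:1](c1ccccc1)=[CH2:3])=[CH2:2].O=[S:5]=O`.

The forecaster pictured the sulfone ring opening into a conjugated chain as the sulfur dioxide left. As drawn, from left to right, this step is a cheletropic loss of sulfur dioxide from a 2,7-dihydrothiepine 1,1-dioxide to a hexa-1,3,5-triene whose middle double bond is cis along the chain.

First, what the drawing alone gives. The ring as drawn has seven atoms. Going round from S5: C3, C1, C4, C10, C8, C2, and back to S5. C1 bears the phenyl group and C8 bears the methyl group, while S5 carries its two oxygens. C3-S5 and C2-S5 break, so the sulfur leaves with both oxygens. C1-C4 and C10-C8 drop to single bonds on the way to the triene. C3-C1, C4-C10 and C8-C2 rise to double bonds, with C3 and C2 ending up as methylene ends.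

Now the reasoning behind the forecast, written down before looking at anything computed. The forecaster mistakenly reasoned that the phenyl ring on C1 would spread out any partial radical or charge there as C3-S5 lengthened; in fact C1 is the middle carbon of an allyl unit, so a radical or charge on C3 does not spread onto it or into the phenyl. The methyl group on C8 was thought to be a weaker stabilizer. For that reason C2-S5 should lag somewhat, while C3-S5 should stretch further. The forecaster assumed an ordinary sulfone carbon-sulfur bond as the starting length. It assumed that both bonds would be partly broken at the saddle point. Each bond would get its own guessed distance on that footing. The forecaster argued that a flexible ring and a conjugated product should ease the climb. A very stable departing sulfur dioxide should ease it as well. The methyl and phenyl groups next to the breaking bonds should lower the cost further. The forecaster judged that bond breaking would be only partly advanced at the saddle point and that the triene would not yet be planar. It concluded that the transition state would be central.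

On to the calculation, starting with the saddle point itself. The optimised structure has a single imaginary frequency of 240i cm-1. Of the stretching of the two breaking bonds in the imaginary mode, C3-S5 makes up 61%, and of the stretching of the two breaking bonds in the imaginary mode, C2-S5 makes up 39%. The path runs in one stage.

Distances next, one bond at a time. At the C3 end, the path begins with a C3-S5 distance of 1.84 Å at the reactant end of the path and arrives at a C3-S5 distance of 2.19 Å at the transition state. The forecast of 2.50 Å for C3-S5 is 0.31 Å longer than the calculated value. At the C2 end, the path begins with a C2-S5 distance of 1.83 Å at the reactant end of the path and arrives at a C2-S5 distance of 2.54 Å at the transition state. The forecast of 2.30 Å for C2-S5 is 0.24 Å shorter than the calculated value.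

Distances alone leave open how much of each bond is gone, so bond orders come in here. By bond order is meant the Wiberg bond order in the IAO basis, by charge the IAO charge, at B3LYP-D3(BJ)/def2-SVP. The two bonds to sulfur stand at a C3-S5 bond order of 0.39 at the transition state and a C2-S5 bond order of 0.18. C3-S5 has made 51% of its change in bond order, and C2-S5 has made 76% of its change in bond order. C2-S5 is further along than C3-S5 at the transition state. Along the path C3-S5 lags behind C2-S5. The blind forecast that C2-S5 would lag while C3-S5 stretched further does not hold. The two breaking bonds have made 63% of their change in bond order on average at the transition state.

The carbon chain belongs in the same note. For the double bonds of the drawn triene, the saddle point has a C3-C1 bond order of 1.37, a C8-C2 bond order of 1.58 and a C4-C10 bond order of 1.56. Between them the chain carries a C1-C4 bond order of 1.29 and a C10-C8 bond order of 1.25.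

Where on the path does all of this put the saddle point? The blind forecast that the transition state would be central does not hold: the transition state is late.

Charges, each beside its starting value. Sulfur starts with a charge of 1.91 e on S5 at the reactant end of the path and then has a charge of 1.46 e on S5 at the transition state. The methylene carbon on the phenyl side starts with a charge of -0.44 e on C3 at the reactant end of the path and then has a charge of -0.36 e on C3 at the transition state. The one on the methyl side starts with a charge of -0.44 e on C2 at the reactant end of the path and then has a charge of -0.30 e on C2 at the transition state.

Last come the energies. For these, energies are given in electronic energy at M06-2X/def2-TZVP//B3LYP-D3(BJ)/def2-SVP in the gas phase, unless something else is named, and a barrier is counted from the reactant at its lowest located minimum. Between the two ends of the reaction stands a 28.4 kcal/mol reaction energy in electronic energy between the separate, relaxed molecules of the two sides at M06-2X/def2-TZVP//B3LYP-D3(BJ)/def2-SVP in the gas phase. For the climb to the saddle point, the calculation arrives at a barrier in electronic energy above the reactant at its lowest located minimum at M06-2X/def2-TZVP//B3LYP-D3(BJ)/def2-SVP in the gas phase that comes to 37.0 kcal/mol. The blind forecast of 27.0 kcal/mol for the barrier in electronic energy above the reactant at its lowest located minimum at M06-2X/def2-TZVP//B3LYP-D3(BJ)/def2-SVP in the gas phase lies 10.0 kcal/mol under the calculated value.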